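Straight off the drawing: `C[C:1](=[CH2:6])[CH-:2][N+:3]#[C:5]C(F)F>>C[C:1]1=[CH:2][N:3]=[C:5](C(F)F)[CH2:6]1`. C5 carries a difluoromethyl group and nothing else besides its triple bond to N3. C1 carries a methyl group and is double-bonded to C6, a methylene end. C2 stands between C1 and N3 and bears one hydrogen. The reactant is an open chain with formal charges on two neighbouring atoms, minus on C2 and plus on N3. C5-C6 forms between the two ends of that chain. In the same step C1-C6 drops to a single bond and C2-C1 rises to a double bond. The carbon-nitrogen triple bond at C5 comes out as a double bond, and both formal charges are gone. C6 is now a ring methylene joining C1 to C5. The product is a neutral five-membered ring with one nitrogen atom in it.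

This reaction's class has a card (the numbers of one class's reactions, counted together), which rests on 53 reactions of our own computing; each is, as drawn, a 1,5-electrocyclisation of a C-vinyl nitrile ylide; without exception they start from a nitrile ylide with a prop-1-en-2-yl group on the carbanion carbon and a carbon group on the nitrile carbon, a C-vinyl nitrile ylide with methyl on the nitrile carbon and a group on the inner carbon of the vinyl group or a C-vinyl nitrile ylide with a para-substituted phenyl ring on the nitrile carbon. At ωB97M-V/def2-TZVP//B3LYP-D3(BJ)/def2-SVP in the gas phase, all energies are electronic; a barrier counts from the minimum at the reactant end of the path. The barriers on the card centre on a median of 9.9 kcal/mol and, for eight of ten, stay between 9.1 kcal/mol and 10.8 kcal/mol. With each member left out in turn, the median of the others misses its barrier by 0.6 kcal/mol on the mean and comes within two kcal/mol for 100% of them. Without this reaction in the count the card's median, its estimate, is 9.9 kcal/mol. Calculated, this reaction's barrier is 10.2 kcal/mol. The range of eight in ten of the card's barriers has this one inside it. The estimate stands 0.3 kcal/mol too low, which is smaller than the 0.6 kcal/mol that the card errs by on the mean. At the saddle point, C5-C6 measures 2.43 Å to 2.46 Å in eight of ten of the card's reactions, 2.45 Å by the card's estimate and 2.45 Å in the calculation.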